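`CO[C:8]1=[N:2][C@H:5](c2ccncc2)[CH2:1]1`

Student: What does swapping the group on C5 do to this ring opening, `CO[C:8]1=[N:2][C@H:5](c2ccncc2)[CH2:1]1` against `COC1=N[C@H](C2OCCO2)C1`?

Tutor: Start with the drawings. Each reactant is a four-membered ring. Going round it, C8 carries a methoxy group and is doubly bonded to N2, N2 is joined to C5, C5 is joined to C1, and C1 is a methylene end bonded back to C8. All of that is common to the two members. The only change sits on C5, where one reactant has the 4-pyridyl group and the other the dioxolanyl group, a saturated ring with two oxygens. C5 is itself a reacting atom: C1-C5 breaks, N2-C5 rises to a double bond, C1-C8 rises to a double bond, and C8-N2 drops to a single bond.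

The forecaster reasoned that the 4-pyridyl ring would line up its π system with the π bond developing at C5 and stabilise the transition state. It expected the dioxolanyl group to have no π system to share with C5. It thought that the two oxygens of that group would pull electron density away from C5. The forecaster concluded that the 4-pyridyl member would have the lower barrier, and it guessed a size for the gap.

Before any energy comes in, the convention: unless something else is named, an energy here is an electronic energy at ωB97M-V/def2-TZVP on geometries from B3LYP-D3(BJ)/def2-SVP in the gas phase, and a barrier is counted from the reactant at its lowest located minimum. The blind forecast that the 4-pyridyl member would have the lower barrier holds: the barrier in electronic energy above the reactant at its lowest located minimum at ωB97M-V/def2-TZVP//B3LYP-D3(BJ)/def2-SVP in the gas phase for the 1,3-dioxolan-2-yl member, 41.4 kcal/mol, is higher than that for the 4-pyridyl member, 35.3 kcal/mol. On the size of the gap, the blind forecast of 4.0 kcal/mol for the gap by which the 4-pyridyl member would lie below the other, both barriers taken in electronic energy above the reactant at its lowest located minimum at ωB97M-V/def2-TZVP//B3LYP-D3(BJ)/def2-SVP in the gas phase, came out 2.1 kcal/mol too small. As one figure for the pair, the barrier in electronic energy above the reactant at its lowest located minimum at ωB97M-V/def2-TZVP//B3LYP-D3(BJ)/def2-SVP in the gas phase of the 4-pyridyl member lies 6.1 kcal/mol below that of the 1,3-dioxolan-2-yl member.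

Now look inside the two transition states. Bond orders are Wiberg bond orders in the IAO basis, at B3LYP-D3(BJ)/def2-SVP. The bond to ask about is C1-C5, at the carbon that carries the changed group. The share of its change in bond order that C1-C5 has made at the transition state of the 1,3-dioxolan-2-yl member, 47%, and that at the transition state of the 4-pyridyl member, 49%, are about the same. As for the place of the saddle point along the path, the transition state is central in both members.

The step ends at the open-chain products, `C=C(/N=C/c1ccncc1)OC` and `C=C(/N=C/C1OCCO1)OC`. For these end points, the reaction energy in electronic energy between the separate, relaxed molecules of the two sides at ωB97M-V/def2-TZVP//B3LYP-D3(BJ)/def2-SVP in the gas phase for the 4-pyridyl member, 2.4 kcal/mol, is lower than that for the 1,3-dioxolan-2-yl member, 9.1 kcal/mol. Lastly, for the same two transition states, the barrier in electronic energy above the reactant at its lowest located minimum at B3LYP-D3(BJ)/def2-SVP in the gas phase for the 1,3-dioxolan-2-yl member, 38.1 kcal/mol, is higher than that for the 4-pyridyl member, 29.9 kcal/mol.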